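In `N/[N:3]=[N+:2](\[O-:6])[CH:7]=O>>N/[N:3]=[N:2]\[O:6][CH:7]=O` the bond to be made is C7-O6 and the bond to be broken is C7-N2. In this step a carbon-oxygen bond forms and a carbon-nitrogen bond breaks; the steps of its class, steps that start from one molecule, taken from a public data set and computed anew, all share this pattern of bonds between the same elements. In the steps of one class the same bonds change and the same ones share an atom; the members have at most 10 non-hydrogen atoms. The reactant is a short open chain: an unlabelled amino nitrogen is bonded to N3, N3 is double-bonded to N2, and N2 carries two further neighbours. One of these is O6, a terminal oxygen with a formal negative charge. The other is C7, the carbon of a formyl group, which bears one hydrogen and a doubly bonded, unlabelled oxygen. N2 itself has the formal positive charge, so the molecule is neutral overall while holding separated charges. C7 and O6 are both attached to N2 in the reactant, and the formyl group has to change its point of attachment from N2 to O6. At the saddle point C7, N2 and O6 form a ring of three atoms, and N3 lies outside it. In the product the formal charges on N2 and O6 are gone, and O6 now bridges N2 and C7, the formyl carbon. Electronic energies in the gas phase, barriers from the minimum at the reactant end of the path; both levels on geometries from B3LYP-D3(BJ)/def2-SVP. 28.9 kcal/mol at M06-2X/def2-TZVP, 28.4 kcal/mol at ωB97M-V/def2-TZVP: this step's barrier moves by -0.5 kcal/mol between the two. Eight of ten of the 145 steps of its class computed alike show a move between -3.2 kcal/mol and +0.1 kcal/mol, with a median of -2.1 kcal/mol: this step lies inside that span. The class's median move, -2.1 kcal/mol, is smaller than the allowance, so it is the allowance that counts; take the barrier at M06-2X/def2-TZVP of a next step computed alike and add the median of its class; the barrier at ωB97M-V/def2-TZVP should lie within 2.2 kcal/mol of that: in the class itself that held for eight of ten or more of the steps. Taken as it is, this step's barrier at M06-2X/def2-TZVP misses the one at ωB97M-V/def2-TZVP by 0.5 kcal/mol; with the median added it reads 26.8 kcal/mol and misses by 1.6 kcal/mol: within the allowance; on this step the median added makes the miss larger, not smaller. This step is one of the 145 steps counted.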